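The alkoxide `CC(C)[O-:8]` carries its negative charge on O8, an oxygen bonded to a carbon that bears two methyl groups. Its partner `FC(F)(F)[C@@H]1[CH2:2][O:9]1` is a three-membered ring made of one oxygen and two carbons. One ring carbon is the methylene carbon C2; the other ring carbon is a stereocentre and holds the trifluoromethyl group. Both ring carbons are bonded to the ring oxygen O9. With the labels in place the reaction is written `CC(C)[O-:8].FC(F)(F)[C@@H]1[CH2:2][O:9]1>>CC(C)[O:8][CH2:2][C@@H](C(F)(F)F)[O-:9]`.

In the product `CC(C)[O:8][CH2:2][C@H]([O-:9])C(F)(F)F` the oxygen O8 is joined to C2 and is part of an ether, while O9 stays on the carbon that bears the trifluoromethyl group and now carries the negative charge. Two bonds change. O8-C2 forms. C2-O9 breaks, and with it the ring opens. The stereocentre itself takes part in neither change, and its four neighbours stay the same atoms on both sides of the arrow.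

The drawn structures leave several things open. How far apart are O8 and C2 at a given place on the path, and how long is the ring bond C2-O9 there? Where on the path does the transition state lie? How high is the barrier? Do the two bonds change in one stage or in several?

Two conventions are needed to follow the path. For the bonds, bond orders are Wiberg bond orders in the IAO basis. For the energies, the level is B3LYP-D3(BJ)/ma-def2-SVP (with p functions on hydrogen) in a conductor-like polarizable continuum model of methanol and the energies are given in electronic energy, unless something else is named; a barrier is counted from the complex of the two partners; the geometries were optimised in that medium too.

On the reactant side of the path the things to look at are the distance between the alkoxide oxygen and the methylene carbon, and the state of the ring bond from that carbon to O9. In the calculation, at 24% of the stretch of the path in which the bonds change the electronic energy at B3LYP-D3(BJ)/ma-def2-SVP (with p functions on hydrogen) in a conductor-like polarizable continuum model of methanol is 5.1 kcal/mol above the complex of the two partners, with O8-C2 at 2.37 Å (bond order 0.10), C2-O9 at 1.54 Å (0.81).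

The next question concerns the position of the saddle point. Along the computed path, the transition state lies at 41% of the stretch of the path in which the bonds change. In terms of the bonds, judged by how far the bond changes have come, the transition state is early. As for the shape of the path, along the path the bonds change in one stage.

The height of the saddle point comes next. The path's own level gives a barrier in electronic energy above the complex of the two partners at B3LYP-D3(BJ)/ma-def2-SVP (with p functions on hydrogen) in a conductor-like polarizable continuum model of methanol that comes to 7.8 kcal/mol. A single-point energy on the same geometries gives a barrier in electronic energy above the complex of the two partners at ωB97M-V/def2-TZVP//B3LYP-D3(BJ)/ma-def2-SVP (with p functions on hydrogen) in a conductor-like polarizable continuum model of methanol that comes to 8.3 kcal/mol.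

What remains is the product end of the path. There the same two distances are read again: the ether bond from O8 to C2, and the gap between C2 and the oxygen O9 that carries the charge in the product as drawn. Near that end, at 96% of the stretch of the path in which the bonds change the electronic energy at B3LYP-D3(BJ)/ma-def2-SVP (with p functions on hydrogen) in a conductor-like polarizable continuum model of methanol is 26.2 kcal/mol below the complex of the two partners, with O8-C2 at 1.58 Å (bond order 0.87), C2-O9 at 2.26 Å (0.11).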